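An isoxazole ring and a thiazole ring, joined through a single amide link, form the skeleton of `c1cc(Nc2nc(c(s2)[C:3](=[O:2])[NH:4][c:5]2cc(no2)C)N)ccc1`, case A. The isoxazole carries a methyl group, and the thiazole carries an amino group and a phenylamino group. C3 holds O2 and a thiazole carbon, while N4 holds H4 and C5, the isoxazole carbon bonded to the ring oxygen. The origin of both geometries and energies is OrbMol v2, which is a neural network potential.

In `c1[c:12](c([O:9]C)c(NS(=O)(=O)C)cc1C(C)(C)C)[NH:11][C:6](=[O:10])[c:8]1n(c2ccccc2c1)C`, case B, an indole ring with a methyl group on its ring nitrogen is joined through an amide link to a benzene ring. C6 holds O10 and C8 of the indole, while N11 holds H11 and C12 of the benzene ring. That ring also bears a tert-butyl group, a methanesulfonylamino group and, on a carbon bonded to C12, a methoxy group whose oxygen is O9.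

In `c1ccc(cc1)-n1nc(-c2ccc(C)cc2)c(c1)/C=N/NC(=[O:16])[C:18]([NH:17][c:14]1c(Cl)ccc(c1)Cl)=[O:15]`, case C, a pyrazole ring with a phenyl group on nitrogen and a methylphenyl group on carbon leads through a hydrazone link to an oxalyl unit, which ends in an amide on a dichlorophenyl ring. C18 holds O15 and the carbonyl carbon bearing O16, while N17 holds H17 and C14 of the dichlorophenyl ring. One chlorine atom stands on a carbon bonded to C14, and the other stands further round the ring.

Each shows a turn about the carbon-nitrogen bond of an N-aryl amide. At the start C5 of case A stands on the side of O2, and at the end H4 does. C3-N4 of case A is 1.39 Å at the start, 1.46 Å in the transition structure and 1.40 Å at the end. C12 and H11 of case B trade places: C12 is on the side of O10 at the start, H11 at the end. C6-N11 of case B is 1.37 Å at the start, 1.44 Å at the transition state and 1.38 Å at the end. The contact H11···O9 of case B moves from 2.2 Å through 3.8 Å in the transition structure to 3.5 Å. A turn about C12-N11 of case B comes with the motion, and the group joined through C6-C8 of case B turns as well. The side of O15 of case C is held by C14 at the start and by H17 at the end. C18-N17 of case C is 1.35 Å at the start, 1.43 Å in the transition structure and 1.36 Å at the end. At the start H17···O16 of case C is 2.2 Å, at the transition state 2.6 Å, at the end 3.8 Å. The group joined through N17-C14 of case C turns as well. The potential mimics ωB97M-V/def2-TZVPD.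

How do the barriers rank across these molecules? The measure is gas-phase electronic energy, from the starting minimum. The energy profiles give a climb of 10.0 kcal/mol to the saddle point for case A and a climb of 15.2 kcal/mol to the saddle point for case B. They also give a climb of 20.5 kcal/mol to the saddle point for case C. One starting conformer of each molecule was followed. The second minimum of case A sits 3.7 kcal/mol above the first. The barriers rise in the order case A, case B, case C. The second minimum of case B sits 3.2 kcal/mol above the first. A single way over the top was found per molecule, and more may exist. The end of case C lies 4.6 kcal/mol above the start. These molecules differ in more than the groups next to the axis.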